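Question: which bonds change in `CCC[C@@H:3]1[CH2:4][CH:7]=[N:8]1>>CCC/[CH:3]=[N:8]/[CH:7]=[CH2:4]`, and how high is the barrier of this step?

A propyl chain sits on C3, which also bears one hydrogen and is bonded to C4 and N8. C4 next to it is a methylene group with no substituent. C7 bears one hydrogen and is joined to N8 by the one double bond of the reactant. N8 carries neither hydrogen nor substituent, only its two ring bonds. The reactant, `CCC[C@@H]1CC=N1`, is a four-membered ring of three carbons and one nitrogen, and no atom on either side of the reaction bears a formal charge.

Round the ring the sequence is C3, C4, C7, N8 and back to C3. The product, `[CH2:4]=[CH:7]/[N:8]=[CH:3]/CCC`, is an open chain with the sequence C3, N8, C7, C4, and the propyl chain stays on C3. Reactant and product are isomers, and each of the four atoms keeps the hydrogens it had, so the whole change lies in the bonds between these atoms.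

C4-C3 breaks, and no bond forms. C7-N8 drops to a single bond. C4-C7 rises to a double bond, and N8-C3 rises to a double bond. The one double bond of the ring thus gives way to two double bonds, linked through the single bond between N8 and C7, and C4 ends as a terminal methylene group. C3 is a stereocentre as drawn in the reactant; in the product it carries three substituents and the stereocentre is gone. The product is drawn with the propyl chain and C7 trans across N8-C3.

Energies are electronic, at B3LYP-D3(BJ)/def2-SVP; the barrier is counted from the minimum at the reactant end of the path; each number in a solvent rests on single points at the gas-phase geometries and is set against the gas phase; 0.5 kcal/mol or less counts as about the same. The calculation gives this ring opening a barrier of 31.3 kcal/mol in the gas phase. In the conductor-like model acetonitrile raises the barrier by 0.2 kcal/mol and toluene raises it by 0.1 kcal/mol: both count as about the same as in the gas phase. In SMD acetonitrile raises the barrier by 1.0 kcal/mol and toluene raises it by 0.8 kcal/mol. Between the conductor-like model and SMD the barrier differs most for acetonitrile: by 0.8 kcal/mol, SMD's being the higher. Charges are IAO charges. The labelled atoms are C3, C4, C7 and N8, the atoms of the ring as drawn in the reactant; at them C4-C3 breaks, C4-C7 and N8-C3 each rise to a double bond, and C7-N8 drops to a single bond. Signs aside, the labelled atoms bear 0.11 e more charge at the transition state than at the reactant end of the path. Of every 100 steps computed alike whose labelled atoms bear over 0.10 e more charge, signs aside, at the transition state, acetonitrile in the conductor-like model lowers the barrier in 64, leaves it about the same in 21 and raises it in 15: this step is one of the 21 with about the same barrier; in SMD acetonitrile raises this step's barrier.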